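Which bonds have to be made and broken, label by label, in `[CH:4]#[N+:7][NH-:5].C=CC[CH:2]=[CH2:1]>>C=CC[C@@H:2]1[NH:5][N:7]=[CH:4][CH2:1]1`? As drawn, from left to right, this step is a 1,3-dipolar cycloaddition of a nitrile imine to an alkene.

Two bonds have to be made: C4-C1 forms, and N5-C2 forms. The drawing breaks no bond outright. C4-N7 drops from a triple bond to a double bond, and C1-C2 drops to a single bond.

The nitrile imine, `[CH:4]#[N+:7][NH-:5]`, is a chain of three heavy atoms. C4 stands at one end and bears one hydrogen. N7 stands in the middle, carries the positive formal charge and bears no hydrogen. N5 stands at the other end, bears one hydrogen, carries the negative formal charge and is joined to N7 by a single bond. Beyond those hydrogens, nothing sits on C4 or N5.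

The alkene, `C=CC[CH:2]=[CH2:1]`, is a chain of five carbons with a double bond at each end. One of these double bonds reacts. C1 is its methylene end, with two hydrogens. C2 bears one hydrogen and an allyl group, and that group holds the second double bond, which is drawn unchanged on the right-hand side.

As drawn, C4 ends up on the unsubstituted carbon C1, and N5 on the substituted carbon C2.

The product, `C=CC[C@H:2]1[CH2:1][CH:4]=[N:7][NH:5]1`, is neutral and has a new five-membered ring of three carbons and two nitrogens. C4 now bears a bond to C1, N5 a bond to C2, and C2, with its allyl group, is a stereocentre.

Electronic energies in the gas phase, barriers from the separated molecules; both levels on geometries from B3LYP-D3(BJ)/def2-SVP. From B3LYP-D3(BJ)/def2-SVP to ωB97M-V/def2-TZVP this step's barrier goes from 4.8 kcal/mol to 8.4 kcal/mol: by +3.6 kcal/mol. Its class, 173 steps computed alike, has a median of +3.7 kcal/mol for that change, with eight of ten from +3.0 kcal/mol to +5.3 kcal/mol: this step lies inside that span. A next step of this class computed alike: its barrier at B3LYP-D3(BJ)/def2-SVP plus the class's median, give or take 1.6 kcal/mol, is what to expect at ωB97M-V/def2-TZVP: it held in eight of ten or more of these steps. This step's own sum, 8.5 kcal/mol, misses its barrier at ωB97M-V/def2-TZVP by 0.1 kcal/mol: within the allowance.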